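`O=[C:9]=[CH:6]Cl.C[CH:5]=[O:2]>>C[C@H:5]1[C@H:6](Cl)[C:9](=O)[O:2]1`

`O=[C:9]=[CH:6]F.C[CH:5]=[O:2]>>C[C@@H:5]1[C@@H:6](F)[C:9](=O)[O:2]1`

One class holds both reactions shown: taken from left to right as drawn, either one is a [2+2] cycloaddition of a ketene with a carbonyl compound to a beta-lactone.

The single change between the two structures is the halogen on C6: a chlorine atom in the chloro member, a fluorine atom in the fluoro member. On the left-hand side of each reaction stand two separate molecules: a ketene with this halogen on its terminal carbon C6, and acetaldehyde, whose carbonyl carbon is C5 and whose carbonyl oxygen is O2. On the right-hand side stands one molecule, a lactone with a four-membered ring. As drawn, two bonds form in both members, C6-C5 and C9-O2, and no bond is gone entirely; C6-C9 and C5-O2, each double on the left-hand side, drop to a single bond. The halogen therefore stands directly on an atom whose bonds change: on the right-hand side, C6 is a ring carbon joined to C5 and C9.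

Which member has the lower, that is the more negative, reaction energy is said only for differences above 1.0 kcal/mol; structures are not part of the comparison: reactants and products are those optimised at B3LYP-D3(BJ)/def2-SVP for both levels; a reaction energy is, for both members, the difference between the separate, relaxed molecules of the two sides, left-hand side subtracted from right-hand side; gas phase and electronic energy are common to the four reaction energies.

The reaction energies at B3LYP-D3(BJ)/def2-SVP are -37.4 kcal/mol (the chloro member) and -44.1 kcal/mol (the fluoro member); the fluoro member's reaction energy is the lower of the two, by 6.7 kcal/mol.

At ωB97M-V/def2-TZVP the chloro member shows a reaction energy of -38.1 kcal/mol, the fluoro member one of -45.0 kcal/mol; the difference comes to 6.9 kcal/mol, and the lower value belongs to the fluoro member.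

The difference, the fluoro member's reaction energy less the chloro member's, is itself a reaction energy: that of a formal exchange, the fluoro member's reaction run forwards and the chloro member's run backwards.

As the level changes, the chloro member's reaction energy shifts by -0.7 kcal/mol, the fluoro member's by -0.9 kcal/mol; the difference reads -6.7 kcal/mol at B3LYP-D3(BJ)/def2-SVP and -6.9 kcal/mol at ωB97M-V/def2-TZVP and so changes by 0.2 kcal/mol.

The count for this class covers 461 pairs built from 357 reactions: this change of level shifts a reaction energy by 0.8 kcal/mol and the difference within a pair by 0.4 kcal/mol, median sizes; in eight pairs out of ten the difference changes by at most 0.9 kcal/mol; 393 pairs can be ranked at B3LYP-D3(BJ)/def2-SVP, and at ωB97M-V/def2-TZVP the ranking is unchanged in 382, reversed in none and lost, as too close, in 11; this pair is part of that count.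

On a further pair from this class, the difference at ωB97M-V/def2-TZVP can be put equal to the one at B3LYP-D3(BJ)/def2-SVP, a rule that is off by 0.9 kcal/mol or less eight times out of ten; of the 393 ranked pairs the ranking survives in 382; one reaction energy alone shifts by 0.8 kcal/mol in the median, at least double the 0.4 kcal/mol of a difference; what is measured is the change of level, not the error of either level.

For this pair the rule is off by 0.2 kcal/mol, a miss within the 0.9 kcal/mol that covers eight pairs in ten; the ranking is the same both times: the fluoro member lies lower at B3LYP-D3(BJ)/def2-SVP and at ωB97M-V/def2-TZVP.

How often such an estimate holds was counted on some computed cases of the class; for further cases it may hold less often.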